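The bonds that change in `CCOC(=O)[N-:8]/[N+:4](C)=[N:6]/C.C[CH:5]=[CH2:7]>>CCOC(=O)[N:8]1[N:4](C)[N:6](C)[C@@H:5](C)[CH2:7]1`: N6-C5 and N8-C7 form, N6-N4 drops to a single bond, and C5-C7 drops to a single bond. As drawn, from left to right, this step is a 1,3-dipolar cycloaddition of an azimine to an alkene.

On the left, N8 carries the ethyl ester group and the formal negative charge, N4 carries a methyl group and the formal positive charge, and N6 carries the other methyl group. In the alkene, C5 bears the methyl group and C7 is the methylene end. So the product is a five-membered ring running N8, N4, N6, C5, C7, with both formal charges gone. The transition state between the two sides has the endo shape. Note for later: it and the minima on both sides were optimised at B3LYP-D3(BJ)/def2-SVP, and every other level here is a single point on those same geometries.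

Open questions. How high is the barrier at the geometry's own level? What does each of the other levels do to that number on the same structures? And how large is the reaction energy at each level? What follows is electronic energy at B3LYP-D3(BJ)/def2-SVP in the gas phase wherever nothing else is named, with each barrier counted from the separated molecules.

Shifts come before barriers. Start with the pair of levels that differ from each other in basis set alone. Going from B3LYP-D3(BJ)/def2-SVP to B3LYP/6-31G(d)//B3LYP-D3(BJ)/def2-SVP, in electronic energy in the gas phase, raises the barrier, counted from the separated molecules, by 8.7 kcal/mol (this shift includes the effect of dropping the dispersion correction). For the second of that pair, going from B3LYP-D3(BJ)/def2-SVP to B3LYP/def2-SVP//B3LYP-D3(BJ)/def2-SVP, in electronic energy in the gas phase, raises the barrier, counted from the separated molecules, by 8.5 kcal/mol. For a different functional on the geometry's own basis set, going from B3LYP-D3(BJ)/def2-SVP to PBE0-D3(BJ)/def2-SVP//B3LYP-D3(BJ)/def2-SVP, in electronic energy in the gas phase, lowers the barrier, counted from the separated molecules, by 1.1 kcal/mol. The last two levels each bring a new functional and a new basis set. Going from B3LYP-D3(BJ)/def2-SVP to ωB97M-V/def2-TZVP//B3LYP-D3(BJ)/def2-SVP, in electronic energy in the gas phase, raises the barrier, counted from the separated molecules, by 7.5 kcal/mol. For the remaining level, going from B3LYP-D3(BJ)/def2-SVP to ωB97X-D/6-311+G(d,p)//B3LYP-D3(BJ)/def2-SVP, in electronic energy in the gas phase, raises the barrier, counted from the separated molecules, by 5.8 kcal/mol.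

Now the computed barriers, in the same order of levels. The geometry's own level starts the row with a barrier of 6.6 kcal/mol in electronic energy above the separated molecules at B3LYP-D3(BJ)/def2-SVP in the gas phase. The first of the pair has a barrier of 15.3 kcal/mol in electronic energy above the separated molecules at B3LYP/6-31G(d)//B3LYP-D3(BJ)/def2-SVP in the gas phase. The second of the pair has a barrier of 15.1 kcal/mol in electronic energy above the separated molecules at B3LYP/def2-SVP//B3LYP-D3(BJ)/def2-SVP in the gas phase. Next comes a barrier of 5.5 kcal/mol in electronic energy above the separated molecules at PBE0-D3(BJ)/def2-SVP//B3LYP-D3(BJ)/def2-SVP in the gas phase. Then there is a barrier of 14.1 kcal/mol in electronic energy above the separated molecules at ωB97M-V/def2-TZVP//B3LYP-D3(BJ)/def2-SVP in the gas phase. The remaining level gives a barrier of 12.3 kcal/mol in electronic energy above the separated molecules at ωB97X-D/6-311+G(d,p)//B3LYP-D3(BJ)/def2-SVP in the gas phase.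

Last question: the two separate molecules against the five-membered ring, same six levels, same order. The calculation gives a reaction energy of -47.3 kcal/mol in electronic energy between the separate, relaxed molecules of the two sides at B3LYP-D3(BJ)/def2-SVP in the gas phase. The first of the pair has a reaction energy of -38.2 kcal/mol in electronic energy between the separate, relaxed molecules of the two sides at B3LYP/6-31G(d)//B3LYP-D3(BJ)/def2-SVP in the gas phase, and the second has a reaction energy of -39.1 kcal/mol in electronic energy between the separate, relaxed molecules of the two sides at B3LYP/def2-SVP//B3LYP-D3(BJ)/def2-SVP in the gas phase. Next comes a reaction energy of -55.7 kcal/mol in electronic energy between the separate, relaxed molecules of the two sides at PBE0-D3(BJ)/def2-SVP//B3LYP-D3(BJ)/def2-SVP in the gas phase. Then there is a reaction energy of -49.6 kcal/mol in electronic energy between the separate, relaxed molecules of the two sides at ωB97M-V/def2-TZVP//B3LYP-D3(BJ)/def2-SVP in the gas phase, and the row closes with a reaction energy of -50.4 kcal/mol in electronic energy between the separate, relaxed molecules of the two sides at ωB97X-D/6-311+G(d,p)//B3LYP-D3(BJ)/def2-SVP in the gas phase.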